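Let me look at what sits on the reacting atoms first. I take the 4-bromophenyl member as my model: `O=[C:5]1[CH2:7][C@@:6](c2ccccc2)(c2ccc(Br)cc2)[O:4]1>>O=[C:5]=[O:4].Brc1ccc([C:6](c2ccccc2)=[CH2:7])cc1`. The ring in `O=[C:5]1[CH2:7][C@@:6](c2ccccc2)(c2ccc(Br)cc2)[O:4]1` has four atoms. C6 bears a phenyl ring and a 4-bromophenyl ring, and it is bonded to O4 and C7. It carries no hydrogen. C7 is a plain methylene with two hydrogens. C5 is the carbonyl carbon, bonded to O4 and C7, with its second oxygen outside the ring. O4 is the ring oxygen between C5 and C6.

Which bonds have to change? Two bonds break: C7-C5 and C6-O4. C7-C6 rises to a double bond. O4-C5 rises to a double bond as well. The ring is gone at the end. The products here are `O=C=O` and `C=C(c1ccccc1)c1ccc(Br)cc1`. Both aryl groups stay on the alkene carbon, and carbon dioxide comes away carrying neither of them.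

Now the series. Each member keeps the ring and the phenyl on C6. Only the second group on C6 changes. Beside the 4-bromophenyl member I have the 4-cyanophenyl member, `N#Cc1ccc([C@@:6]2(c3ccccc3)[CH2:7][C:5](=O)[O:4]2)cc1`, and the 4-pyridyl member, `O=[C:5]1[CH2:7][C@:6](c2ccccc2)(c2ccncc2)[O:4]1`. Then come the 4-chlorophenyl member, `O=[C:5]1[CH2:7][C@@:6](c2ccccc2)(c2ccc(Cl)cc2)[O:4]1`, and the 4-fluorophenyl member, `O=[C:5]1[CH2:7][C@@:6](c2ccccc2)(c2ccc(F)cc2)[O:4]1`. The group that varies is bonded directly to C6, a reacting atom. The actual change sits at the para position of that six-membered ring, opposite the carbon attached to C6. That position lies four bonds from C6.

I sort them as drawn. Three members carry a halogen on the para carbon: bromine, chlorine and fluorine. One carries a cyano group on that carbon. In the 4-pyridyl member the para position is itself a ring nitrogen, with no substituent on it. The atoms C5, C6, C7 and O4 are joined the same way in all five. Whatever differs between the barriers has to come from that one para position.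

What would one expect from these drawings alone? The forecaster pictured the transition state as a diaryl cation at C6 still tied to a carboxylate. It reasoned that a para group would act on the barrier just as it acts on a benzylic cation. The forecaster thought that fluorine would pull electrons inductively and give them back to a cationic centre, and that it would be nearly neutral overall. It expected the lowest barrier of the set there. Chlorine and bromine should raise the barrier a step. The forecaster argued that bromine would go slightly above chlorine because its lone-pair overlap with the ring would be poorer. The cyano group should destabilize the developing charge at C6 considerably. The pyridyl ring was thought to be worst of all. The forecaster reasoned that the ring nitrogen would sit where the cationic charge would spread, and that the lone phenyl would be left to bear the charge.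

I am done with the drawings, and I need energies now. What follows is electronic energy at ωB97M-V/def2-TZVP on geometries from B3LYP-D3(BJ)/def2-SVP in the gas phase wherever nothing else is named, with each barrier counted from the reactant at its lowest located minimum.

The barriers come next. The blind forecast that the barriers would rise in the order the 4-fluorophenyl member, the 4-chlorophenyl member, the 4-bromophenyl member, the 4-cyanophenyl member and the 4-pyridyl member holds as far as the calculation tells them apart: in rising order of the barrier in electronic energy above the reactant at its lowest located minimum at ωB97M-V/def2-TZVP//B3LYP-D3(BJ)/def2-SVP in the gas phase: the 4-fluorophenyl member, 34.0 kcal/mol, and the 4-chlorophenyl member, 34.6 kcal/mol, and the 4-bromophenyl member, 34.8 kcal/mol, about the same; the 4-cyanophenyl member, 36.1 kcal/mol, and the 4-pyridyl member, 36.8 kcal/mol, about the same. Across the five, the calculation spans a range of 2.8 kcal/mol between the lowest and the highest value of the barrier in electronic energy above the reactant at its lowest located minimum at ωB97M-V/def2-TZVP//B3LYP-D3(BJ)/def2-SVP in the gas phase in the series.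

I write that down and take one other quantity at a time. What about the overall reaction energy? In rising order of the reaction energy in electronic energy between the separate, relaxed molecules of the two sides at ωB97M-V/def2-TZVP//B3LYP-D3(BJ)/def2-SVP in the gas phase: the 4-cyanophenyl member, -11.1 kcal/mol, and the 4-bromophenyl member, -10.7 kcal/mol, and the 4-chlorophenyl member, -10.7 kcal/mol, and the 4-fluorophenyl member, -10.7 kcal/mol, and the 4-pyridyl member, -10.7 kcal/mol, about the same.

Next I go to the saddle point and its bonds. One convention comes in here: by bond order is meant the Wiberg bond order in the IAO basis, by charge the IAO charge, at B3LYP-D3(BJ)/def2-SVP. Where does the saddle point stand on the path? The transition state is central in all five members.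

How far have the two breaking bonds come in each member? I start with my model. The two breaking bonds have made 55% of their change in bond order on average at the transition state of the 4-bromophenyl member. I turn to the two members without a halogen. The two breaking bonds have made 56% of their change in bond order on average at the transition state of the 4-cyanophenyl member, and the two breaking bonds have made 56% of their change in bond order on average at the transition state of the 4-pyridyl member. Then the other two halogens. The two breaking bonds have made 55% of their change in bond order on average at the transition state of the 4-chlorophenyl member, and the two breaking bonds have made 55% of their change in bond order on average at the transition state of the 4-fluorophenyl member.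

An average hides the two bonds behind it, so I split them. C6-O4 is further along than C7-C5 at the transition state of the 4-bromophenyl member. At the transition state of the 4-cyanophenyl member, C6-O4 is further along than C7-C5, and at the transition state of the 4-pyridyl member, C7-C5 is less advanced than C6-O4. At the transition state of the 4-chlorophenyl member, C6-O4 is further along than C7-C5, and at the transition state of the 4-fluorophenyl member, C7-C5 is less advanced than C6-O4.

How evenly do the bonds change? My model comes with a synchronicity of 0.46 at the transition state of the 4-bromophenyl member. Two others come with a synchronicity of 0.48 at the transition state of the 4-cyanophenyl member and a synchronicity of 0.50 at the transition state of the 4-pyridyl member. The remaining two come with a synchronicity of 0.46 at the transition state of the 4-chlorophenyl member and a synchronicity of 0.46 at the transition state of the 4-fluorophenyl member.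

That leaves the charges on the two atoms that go off as carbon dioxide. At the carbonyl carbon I note C5 with a charge of 0.54 e at the transition state of the 4-bromophenyl member, C5 with a charge of 0.55 e at the transition state of the 4-cyanophenyl member and C5 with a charge of 0.55 e at the transition state of the 4-pyridyl member. The remaining two give C5 with a charge of 0.54 e at the transition state of the 4-chlorophenyl member and C5 with a charge of 0.54 e at the transition state of the 4-fluorophenyl member. At the ring oxygen I note O4 with a charge of -0.56 e at the transition state of the 4-bromophenyl member, O4 with a charge of -0.55 e at the transition state of the 4-cyanophenyl member and O4 with a charge of -0.55 e at the transition state of the 4-pyridyl member. The remaining two give O4 with a charge of -0.56 e at the transition state of the 4-chlorophenyl member and O4 with a charge of -0.56 e at the transition state of the 4-fluorophenyl member.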